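The bonds to make and break can be read from the drawing: `Fc1cccc([C:4](=[O:2])[N-:5][N+:7]#[C:3]c2ccccc2)c1>>Fc1cccc(-[c:4]2[o:2][c:3](-c3ccccc3)[n:7][n:5]2)c1`. C3-O2 is the one new bond, and the drawing marks no bond as broken outright. The open chain runs O2, C4, N5, N7, C3, and C3-O2 closes it by tying its two ends. Around that new bond the drawn bonds have to rearrange: C4-O2 drops to a single bond, N5-C4 rises to a double bond, and C3-N7, a triple bond on the left, is a double bond in the ring. On the left N5 carries a minus charge and N7 a plus charge; on the right both charges are gone. The fluorophenyl ring on C4 and the phenyl ring on C3 are drawn alike on both sides.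

The step drawn here, read from left to right, is a ring closure of an N-acyl nitrile imine to a 1,3,4-oxadiazole.

How high is the pass between the open chain and the ring? From which point is it counted? Does the figure stay put when the method changes? And how far down does the ring lie?

A barrier is worth quoting only with its terms attached, so those come first. Energies are given in electronic energy at ωB97M-V/def2-TZVP//B3LYP-D3(BJ)/def2-SVP in the gas phase, unless something else is named, and a barrier is counted from the reactant at its lowest located minimum. The ring closure costs a 5.3 kcal/mol barrier in electronic energy above the reactant at its lowest located minimum at ωB97M-V/def2-TZVP//B3LYP-D3(BJ)/def2-SVP in the gas phase.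

Next comes the starting point of the count. The minimum at the reactant end of the path is a starting point of its own, and the calculation places the saddle point at a 5.3 kcal/mol barrier in electronic energy above the minimum at the reactant end of the path at ωB97M-V/def2-TZVP//B3LYP-D3(BJ)/def2-SVP in the gas phase.

Now keep the geometries and change the method. The barrier in electronic energy above the reactant at its lowest located minimum in the gas phase, always with the saddle point and the minima on both sides as optimised at B3LYP-D3(BJ)/def2-SVP, comes to 6.6 kcal/mol at B3LYP-D3(BJ)/def2-SVP, 8.5 kcal/mol at M06-2X/def2-TZVP, 6.6 kcal/mol at PBE0-D3(BJ)/def2-TZVP, 6.8 kcal/mol at ωB97X-D/6-311+G(d,p) and 5.3 kcal/mol at ωB97M-V/def2-TZVP.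

A chemist comparing these figures can take the shifts one at a time, each against the level that supplied the geometries. To begin with, in electronic energy in the gas phase, the change from B3LYP-D3(BJ)/def2-SVP to M06-2X/def2-TZVP//B3LYP-D3(BJ)/def2-SVP raises the barrier, counted from the reactant at its lowest located minimum, by 1.9 kcal/mol. Next, in electronic energy in the gas phase, the change from B3LYP-D3(BJ)/def2-SVP to PBE0-D3(BJ)/def2-TZVP//B3LYP-D3(BJ)/def2-SVP moves the barrier, counted from the reactant at its lowest located minimum, by 0.0 kcal/mol, which counts as about the same. And for the remaining method, in electronic energy in the gas phase, the change from B3LYP-D3(BJ)/def2-SVP to ωB97X-D/6-311+G(d,p)//B3LYP-D3(BJ)/def2-SVP moves the barrier, counted from the reactant at its lowest located minimum, by 0.2 kcal/mol, which counts as about the same.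

That leaves the ring itself, where the step leads. The path has a reaction energy of -31.6 kcal/mol in electronic energy between the minima at the two ends of the path at B3LYP-D3(BJ)/def2-SVP in the gas phase. The step has a reaction energy of -40.2 kcal/mol in electronic energy between the minima at the two ends of the path at ωB97M-V/def2-TZVP//B3LYP-D3(BJ)/def2-SVP in the gas phase.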